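`C[C:8]1=[C:6](O)C[CH2:1][C:7]1=O`

Notes to self, ring contraction step. The bonds change inside a ring of four atoms at the saddle point: C1, C6, C8 and C7. Everything that happens in `C[C:8]1=[C:6](O)C[CH2:1][C:7]1=O>>C[C:8](=[C:7]=O)[C:6]1(O)C[CH2:1]1` happens among these four.

Reading the drawn structures. The starting material `C[C:8]1=[C:6](O)C[CH2:1][C:7]1=O` is a five-membered carbocycle. C7 is the carbonyl carbon, C8 bears the methyl group, C6 bears the hydroxyl group, and C1 is the methylene next to C7. In the product `C[C:8](=[C:7]=O)[C:6]1(O)C[CH2:1]1` the methylene C1 has left the carbonyl carbon and sits on C6. In bond terms: C1-C7 breaks and C1-C6 forms. C6-C8 drops to a single bond. C7-C8 rises to a double bond. C7 keeps its oxygen, so it ends as the middle carbon of a ketene unit hanging off C8. C6, C1 and the untouched methylene between them now make a three-membered carbocycle, with the hydroxyl group still on C6.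

All structures along this path, meaning the saddle point and the minima on both sides, were optimised at B3LYP-D3(BJ)/def2-SVP. The other levels are single points on those structures.

Questions I want answered here. How high is the climb at the level of the geometries? What does the dispersion term contribute to that number? What comes out with the other level in the set?

Convention for what comes next: barriers are counted from the minimum at the reactant end of the path; unless something else is named they are given in electronic energy, in the gas phase, at B3LYP-D3(BJ)/def2-SVP.

At the level of the optimisation, the saddle point stands at a barrier of 76.5 kcal/mol in electronic energy above the minimum at the reactant end of the path at B3LYP-D3(BJ)/def2-SVP in the gas phase. The product minimum lies at a reaction energy of 45.0 kcal/mol in electronic energy between the minima at the two ends of the path at B3LYP-D3(BJ)/def2-SVP in the gas phase.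

Next, the variant with the dispersion term left off. Here the calculation finds a barrier of 76.1 kcal/mol in electronic energy above the minimum at the reactant end of the path at B3LYP/def2-SVP//B3LYP-D3(BJ)/def2-SVP in the gas phase. The matching number for the products is a reaction energy of 44.4 kcal/mol in electronic energy between the minima at the two ends of the path at B3LYP/def2-SVP//B3LYP-D3(BJ)/def2-SVP in the gas phase. For the term itself: at B3LYP-D3(BJ)/def2-SVP, in electronic energy, the D3(BJ) dispersion term moves the barrier, counted from the minimum at the reactant end of the path, by 0.4 kcal/mol, which counts as about the same.

Then the remaining level, which differs in both functional and basis set. The single points yield a barrier of 77.6 kcal/mol in electronic energy above the minimum at the reactant end of the path at ωB97M-V/def2-TZVP//B3LYP-D3(BJ)/def2-SVP in the gas phase. The two end minima are separated by a reaction energy of 43.0 kcal/mol in electronic energy between the minima at the two ends of the path at ωB97M-V/def2-TZVP//B3LYP-D3(BJ)/def2-SVP in the gas phase. As for the shift against the level of the geometries, going from B3LYP-D3(BJ)/def2-SVP to ωB97M-V/def2-TZVP//B3LYP-D3(BJ)/def2-SVP, in electronic energy in the gas phase, raises the barrier, counted from the minimum at the reactant end of the path, by 1.1 kcal/mol.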